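Which groups sit on or next to the reacting atoms of `CC(=O)[N-:8][N+:1](C)=[CH2:2].Fc1ccc([C:9]#[CH:4])cc1>>CC(=O)[N:8]1[N:1](C)[CH2:2][CH:4]=[C:9]1c1ccc(F)cc1`?

As drawn, from left to right, this step is a 1,3-dipolar cycloaddition of an azomethine imine to an alkyne.

In `CC(=O)[N-:8][N+:1](C)=[CH2:2]`, C2 is a methylene end with two hydrogens, doubly bonded to N1. N1 carries a methyl group and a formal positive charge. Its neighbour N8 carries an acetyl group and a formal negative charge. In `Fc1ccc([C:9]#[CH:4])cc1`, a triple bond joins C4, which bears one hydrogen, to C9, which bears a phenyl ring with a fluorine para to C9.

Which new bonds does the drawing call for? Two bonds form. C2-C4 joins the methylene end to the alkyne carbon that bears hydrogen. N8-C9 joins the acetyl-bearing nitrogen to the alkyne carbon that bears the aryl ring.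

What becomes of the multiple bonds at these atoms? C2-N1 drops to a single bond, and C4-C9 drops to a double bond.

Where do the formal charges stand on the product side? In `CC(=O)[N:8]1[N:1](C)[CH2:2][CH:4]=[C:9]1c1ccc(F)cc1`, N1 and N8 carry none.

What kind of molecule is that product? It is a five-membered ring with two adjacent nitrogens and one carbon-carbon double bond.

No structure was relaxed in a solvent model: each such model acts on the gas-phase geometries as they are; every barrier is taken from the separated molecules; the barriers told here are electronic energies, all at B3LYP-D3(BJ)/def2-SVP.

For this step the calculation gives a barrier of 7.8 kcal/mol in a conductor-like polarizable continuum model of acetonitrile and of 7.3 kcal/mol in the SMD (solvation model based on density) continuum model of acetonitrile: a change of -0.5 kcal/mol.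

Looking at all 207 counted steps of this class, the barrier shifts by a median of -0.7 kcal/mol, in eight of ten steps by -1.3 kcal/mol to -0.3 kcal/mol; this step, itself counted, lies within that span.

As for a further step of this class, take 0.7 kcal/mol off its barrier in the conductor-like model of acetonitrile to estimate the one in the SMD model of acetonitrile; that estimate has a margin of 0.6 kcal/mol, the farthest that the span runs from its median; the margin takes up the spread of the shift: how near a continuum model comes to a real solvent is another matter; the margin of this class is larger than half of its median shift (0.6 kcal/mol against 0.7 kcal/mol): in eight of ten counted steps the barrier shifts the same way, by -1.3 kcal/mol at one end and -0.3 kcal/mol at the other.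

Worked through for this step, 7.8 kcal/mol less 0.7 kcal/mol equals 7.1 kcal/mol, while the SMD model of acetonitrile gives 7.3 kcal/mol, and that leaves 0.2 kcal/mol, inside the margin; with nothing taken off the gap would be 0.5 kcal/mol.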